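Which groups sit on the reacting atoms? In the reaction `COc1ccc(/[CH:3]=[CH:1]/[CH2:9][O:5][C:6](C(F)(F)F)=[NH:7])cc1>>COc1ccc([C@H:3]([CH:1]=[CH2:9])[NH:7][C:6](C(F)(F)F)=[O:5])cc1`, C3 carries the methoxyphenyl ring and is double-bonded to C1. C9 is a methylene end joined to O5. C6 carries the trifluoromethyl group, with O5 and N7 also on it.

Which bonds change? N7-C3 forms and O5-C9 breaks. C6-O5 and C9-C1 each rise to a double bond, while N7-C6 and C1-C3 each drop to a single bond. At the transition state the reacting atoms form a ring of six atoms, a chair.

As drawn, from left to right, this step is a [3,3]-sigmatropic rearrangement of an allylic imidate to an amide (the Overman type).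

What could be expected from these structures alone? The forecaster pictured positive charge building at C3 during the loosening of the carbon-oxygen bond. It expected the methoxyphenyl ring to stabilise that charge and bring the barrier down. It reasoned that the trifluoromethyl group would make the imidate oxygen a good leaving partner. For the energy of the whole step, the forecaster reasoned that the amide carbon-oxygen double bond should be worth more than the imidate carbon-nitrogen double bond. It thought the trifluoromethyl group would strengthen this preference. It expected the lost conjugation between the alkene and the ring to work against that, and it judged the net step to be exothermic.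

How high is the climb? The level is ωB97M-V/def2-TZVP//B3LYP-D3(BJ)/def2-SVP in the gas phase and the energies are given in electronic energy, unless something else is named; a barrier is counted from the reactant at its lowest located minimum. The calculation finds a 35.0 kcal/mol barrier in electronic energy above the reactant at its lowest located minimum at ωB97M-V/def2-TZVP//B3LYP-D3(BJ)/def2-SVP in the gas phase. As for the height of that climb, the blind forecast of 24.0 kcal/mol for the barrier in electronic energy above the reactant at its lowest located minimum at ωB97M-V/def2-TZVP//B3LYP-D3(BJ)/def2-SVP in the gas phase lies 11.0 kcal/mol under the calculated value.

What becomes of this number once vibrations enter? The first correction brings a 33.5 kcal/mol barrier in electronic energy with zero-point energy above the reactant at its lowest located minimum at ωB97M-V/def2-TZVP//B3LYP-D3(BJ)/def2-SVP in the gas phase. Next comes a 33.2 kcal/mol barrier in enthalpy above the reactant at its lowest located minimum at ωB97M-V/def2-TZVP//B3LYP-D3(BJ)/def2-SVP in the gas phase. The harmonic vibrations then give a 35.0 kcal/mol barrier in free energy (harmonic, 1 atm) above the reactant at its lowest located minimum at ωB97M-V/def2-TZVP//B3LYP-D3(BJ)/def2-SVP in the gas phase.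

In the treatment of low modes after Grimme, each vibration's entropy lies between that of a harmonic oscillator and that of a free rotor, the softer vibrations lying closer to the rotor, while zero-point energy and enthalpy stay harmonic. This treatment yields a 34.4 kcal/mol barrier in free energy (low modes after Grimme, 1 atm) above the reactant at its lowest located minimum at ωB97M-V/def2-TZVP//B3LYP-D3(BJ)/def2-SVP in the gas phase.

The standard state is the remaining choice. The harmonic vibrations there give a 35.0 kcal/mol barrier in free energy (harmonic, 1 M) above the reactant at its lowest located minimum at ωB97M-V/def2-TZVP//B3LYP-D3(BJ)/def2-SVP in the gas phase. With the low modes treated, the saddle point stands at a 34.4 kcal/mol barrier in free energy (low modes after Grimme, 1 M) above the reactant at its lowest located minimum at ωB97M-V/def2-TZVP//B3LYP-D3(BJ)/def2-SVP in the gas phase.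

Where does the step lead? The path closes with a reaction energy in electronic energy between the minima at the two ends of the path at ωB97M-V/def2-TZVP//B3LYP-D3(BJ)/def2-SVP in the gas phase that comes to -21.0 kcal/mol. A second figure for those two ends is a reaction energy in electronic energy between the minima at the two ends of the path at B3LYP-D3(BJ)/def2-SVP in the gas phase that comes to -20.9 kcal/mol. The last figure for the step is a reaction energy in electronic energy between the separate, relaxed molecules of the two sides at ωB97M-V/def2-TZVP//B3LYP-D3(BJ)/def2-SVP in the gas phase that comes to -13.9 kcal/mol. The blind forecast of -15.0 kcal/mol for the reaction energy in electronic energy between the separate, relaxed molecules of the two sides at ωB97M-V/def2-TZVP//B3LYP-D3(BJ)/def2-SVP in the gas phase lies 1.1 kcal/mol under the calculated value and counts as a hit.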